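`C/[N:8]=[C:3](\c1cccc([N+](=O)[O-])c1)[O:9][C:5](C)=O`

On C3 of the starting material sits a nitrophenyl ring, and C3 also carries N8 and O9. N8 holds a methyl group and is joined to C3 by a double bond. O9 holds an acetyl group through its carbonyl carbon C5, which carries a methyl group and its own carbonyl oxygen. One carbon, C3, thus bears both the nitrogen and the oxygen, and the acetyl group stands on the oxygen. The step as drawn is `C/[N:8]=[C:3](\c1cccc([N+](=O)[O-])c1)[O:9][C:5](C)=O>>C[N:8]([C:3](c1cccc([N+](=O)[O-])c1)=[O:9])[C:5](C)=O`.

Compare the two sides. In the product N8 carries three carbons: its methyl group, C3 and C5. The bond N8-C5 forms and O9-C5 breaks, so the acetyl group has moved from oxygen to nitrogen. C3-O9 rises to a double bond and C3-N8 drops to a single bond. The nitrophenyl ring and the two methyl groups stay where they are. The step drawn here, read from left to right, is a Mumm rearrangement.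

For a chemist looking at this step, the practical questions are plain. How high is the barrier, and how much does that number depend on the level it is read at? What reaction energy goes with it, level by level?

The saddle point and the minima on both sides were optimised at B3LYP-D3(BJ)/def2-SVP in the gas phase, and every other level here is a single point on those geometries. Unless something else is named, an energy here is an electronic energy at B3LYP-D3(BJ)/def2-SVP in the gas phase, and a barrier is counted from the reactant at its lowest located minimum. Taking the levels one functional after another, on the geometries optimised at B3LYP-D3(BJ)/def2-SVP, the saddle point's and those of the minima on both sides, the barrier in electronic energy above the reactant at its lowest located minimum in the gas phase comes to 17.4 kcal/mol at B3LYP-D3(BJ)/def2-SVP, 18.0 kcal/mol at B3LYP-D3(BJ)/6-31G(d), 21.7 kcal/mol at M06-2X/6-311+G(d,p), 20.1 kcal/mol at ωB97M-V/def2-TZVP, 19.5 kcal/mol at ωB97X-D/6-311+G(d,p) and 19.4 kcal/mol at ωB97X-D/def2-SVP.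

Now the other end of the path, the product against the reactant. The geometry's own level gives a -18.4 kcal/mol reaction energy in electronic energy between the separate, relaxed molecules of the two sides at B3LYP-D3(BJ)/def2-SVP in the gas phase. Its sister level with the other basis set gives a -16.6 kcal/mol reaction energy in electronic energy between the separate, relaxed molecules of the two sides at B3LYP-D3(BJ)/6-31G(d)//B3LYP-D3(BJ)/def2-SVP in the gas phase. The next level in the order gives a -16.7 kcal/mol reaction energy in electronic energy between the separate, relaxed molecules of the two sides at M06-2X/6-311+G(d,p)//B3LYP-D3(BJ)/def2-SVP in the gas phase, and the one after it gives a -15.5 kcal/mol reaction energy in electronic energy between the separate, relaxed molecules of the two sides at ωB97M-V/def2-TZVP//B3LYP-D3(BJ)/def2-SVP in the gas phase. The last two levels, which share a functional and differ in basis set, give a -17.7 kcal/mol reaction energy in electronic energy between the separate, relaxed molecules of the two sides at ωB97X-D/6-311+G(d,p)//B3LYP-D3(BJ)/def2-SVP in the gas phase and a -19.1 kcal/mol reaction energy in electronic energy between the separate, relaxed molecules of the two sides at ωB97X-D/def2-SVP//B3LYP-D3(BJ)/def2-SVP in the gas phase.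

Now the barrier again, set against the geometry's own level and taken in the same order. In electronic energy in the gas phase, the change from B3LYP-D3(BJ)/def2-SVP to B3LYP-D3(BJ)/6-31G(d)//B3LYP-D3(BJ)/def2-SVP moves the barrier, counted from the reactant at its lowest located minimum, by 0.6 kcal/mol, which counts as about the same. For the next level, in electronic energy in the gas phase, the change from B3LYP-D3(BJ)/def2-SVP to M06-2X/6-311+G(d,p)//B3LYP-D3(BJ)/def2-SVP raises the barrier, counted from the reactant at its lowest located minimum, by 4.4 kcal/mol. Then, in electronic energy in the gas phase, the change from B3LYP-D3(BJ)/def2-SVP to ωB97M-V/def2-TZVP//B3LYP-D3(BJ)/def2-SVP raises the barrier, counted from the reactant at its lowest located minimum, by 2.7 kcal/mol. With the last two levels in the order, in electronic energy in the gas phase, the change from B3LYP-D3(BJ)/def2-SVP to ωB97X-D/6-311+G(d,p)//B3LYP-D3(BJ)/def2-SVP raises the barrier, counted from the reactant at its lowest located minimum, by 2.1 kcal/mol. In electronic energy in the gas phase, the change from B3LYP-D3(BJ)/def2-SVP to ωB97X-D/def2-SVP//B3LYP-D3(BJ)/def2-SVP raises the barrier, counted from the reactant at its lowest located minimum, by 2.0 kcal/mol.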